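Looking at the two drawn molecules, the forecaster thought at once of an oxygen being pushed into the aldehyde's bond between carbon and hydrogen. Let us keep that thought on the board while we set down what is given. Partner A is `C[CH:9]=O`, which bears H9 and C9, and partner B is `O=[N:8][O:7]O`, which bears O7 and N8. The labelled reaction is `C[CH:9]=O.O=[N:8][O:7]O>>C[C:9](=O)[O:7]O.O=[NH:8]`. C9-H9 breaks and O7-N8 breaks. C9-O7 forms and H9-N8 forms. The products are `CC(=O)OO` and `N=O`, and the reacting atoms close a ring of four atoms at the saddle point.

Now the reasoning, as we can reconstruct it from someone who had only these drawings. The forecaster reasoned that the bond between oxygen and nitrogen in the peroxy partner is feeble, and that the new bonds to carbon and to nitrogen should more than repay it. The forecaster argued that the aldehyde hydrogen is weakly bound for a hydrogen on carbon, and that this should ease the breaking side of the step. Against that, it reasoned that a cyclic exchange over several centres would carry an intrinsic penalty, since two bonds would be partly given up before the new ones pay back. The barrier was expected to reflect both of these pulls. On geometry, the forecaster thought that the hydrogen would have to move appreciably off carbon before the contact between carbon and oxygen tightens. The bond from carbon to hydrogen should then be clearly stretched at the top, and the forming contact from carbon to oxygen was expected to be still long. For the overall look, the forecaster judged that the release of energy would pull the saddle point toward the reactants, and that the displacement of hydrogen would pull it the other way. The guess was a central transition state.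

We turn to the optimised structures, and we start with the bond that carries the hydrogen. On the reactant side we find a C9-H9 distance of 1.12 Å at the reactant end of the path, and at the top of the path a C9-H9 distance of 1.23 Å at the transition state. The forecast of 1.30 Å for C9-H9 came out 0.07 Å too long, which counts as a hit. The hydrogen's destination is N8, where the saddle point has an H9-N8 distance of 1.55 Å, to be set against an H9-N8 distance of 1.07 Å at the product end of the path.

Next the oxygen that is handed over. It leaves nitrogen from an O7-N8 distance of 1.49 Å at the reactant end of the path, and the saddle point shows an O7-N8 distance of 2.10 Å at the transition state. On its other side, toward the carbonyl carbon, the optimised saddle point has a C9-O7 distance of 1.76 Å. As to that contact, the forecast of 1.95 Å for C9-O7 came out 0.19 Å too long.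

Distances tell us where the atoms are; how much bonding remains is a separate question. A word on terms: by bond order is meant the Wiberg bond order in the IAO basis, by charge the IAO charge, at B3LYP-D3(BJ)/def2-SVP. For the two breaking bonds, the bond order of C9-H9 at the transition state, 0.60, is larger than that of O7-N8, 0.31. For the two forming ones, the bond order of H9-N8 at the transition state, 0.27, is smaller than that of C9-O7, 0.48. Measured as progress, O7-N8 has covered 67% of the way to its product bond order at the transition state, while C9-H9 has covered 34% of the way to its product bond order. As for the sequence on the way up, along the path O7-N8 changes before C9-H9, and the path has a single stage. Over the whole ring, the four forming and breaking bonds have made 45% of their change in bond order on average at the transition state. That brings us to the place of the saddle point on the path: the blind forecast that the transition state would be central holds: this is a central transition state.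

What moves at the very top? The saddle point has a single imaginary frequency of 406i cm-1. In that motion H9-N8 makes up 43% of the stretching of the four forming and breaking bonds in the imaginary mode, and C9-O7 makes up 38% of the stretching of the four forming and breaking bonds in the imaginary mode.

Only now do we need energies, and we fix the convention for them: the level is ωB97M-V/def2-TZVP//B3LYP-D3(BJ)/def2-SVP in the gas phase and the energies are given in electronic energy, unless something else is named; a barrier is counted from the complex of the two partners. From one end of the path to the other the calculation gives a reaction energy in electronic energy between the minima at the two ends of the path at ωB97M-V/def2-TZVP//B3LYP-D3(BJ)/def2-SVP in the gas phase that comes to -14.8 kcal/mol. Then the height of the climb itself, which is what we have been circling all along. With the four-atom ring in place, the computed result is a barrier of 39.2 kcal/mol in electronic energy above the complex of the two partners at ωB97M-V/def2-TZVP//B3LYP-D3(BJ)/def2-SVP in the gas phase. The blind forecast of 29.0 kcal/mol for the barrier in electronic energy above the complex of the two partners at ωB97M-V/def2-TZVP//B3LYP-D3(BJ)/def2-SVP in the gas phase came out 10.2 kcal/mol too low.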